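Start at the reactant end of the path, where no bond has started to change and the two partners are still separate molecules. The reaction as drawn, with labels on the reacting atoms: `[F:3][C:2][F:4].CC(=O)[C:9]#[C:7]C(C)(C)C>>CC(=O)[C:9]1=[C:7](C(C)(C)C)[C@:2]1([F:3])[F:4]`. As drawn, from left to right, this step is an addition of a singlet carbene to an alkyne (a cyclopropene forms).

Left side, one molecule at a time, so I can rebuild this later. One partner is difluorocarbene: a single carbon, C2, with two fluorines on it, F3 and F4, and nothing else. C2 has two neighbours as drawn. The other partner is an alkyne with no hydrogen on either triple-bond carbon. C9 and C7 are the two ends of the triple bond. C9 carries an acetyl group, attached through its carbonyl carbon, and that carbon also holds the oxygen and a methyl group. C7 carries a tert-butyl group, attached through its quaternary carbon, which holds three methyl groups. The two ends differ, a ketone on one and a saturated hydrocarbon group on the other, so the alkyne is unsymmetrical as drawn.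

Now the bonds. Two bonds form, and both end at C2: C2-C9 is one new bond and C2-C7 is the other. C9-C7 is a triple bond on the left and drops to a double bond on the right. F3-C2 and C2-F4 are drawn as single bonds on both sides of the arrow. Nothing else in the drawing changes: the acetyl group stays on C9, the tert-butyl group stays on C7, and no hydrogen moves.

Right side. The product is a cyclopropene. It has one three-membered ring. That ring is made of C2, C7 and C9, with the double bond between C7 and C9 and the fluorine-bearing carbon as the third corner. Counting neighbours: C2 goes from two to four, namely F3, F4, C7 and C9. C7 and C9 each go from two to three. The carbonyl carbon of the acetyl group is attached directly to the ring at C9, and the quaternary carbon of the tert-butyl group is attached directly to the ring at C7. Both fluorines stay on C2.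

Energies are electronic, at B3LYP-D3(BJ)/def2-SVP in the gas phase, counted from the complex of the two partners; how far a bond has come means the share made of its change in Wiberg bond order between the path's two ends. 6.4 kcal/mol is the barrier, -52.4 kcal/mol the reaction energy. The saddle point has C2-C9 at 2.53 Å (bond order 0.26) and C2-C7 at 2.05 Å (bond order 0.34). On the mean the two forming bonds have come 29% of their way at the saddle point; the 45 steps of its class computed alike show a median of 26%, eight of ten between 18% and 31%: this step lies inside that span. Halved at the median of their reaction energies, -66.8 kcal/mol, these steps show a median of 26% at the saddle points of the more downhill half and of 24% in the other half: 2 points apart, the more downhill half the further along, but step by step the tie runs the other way (a correlation of +0.56 between reaction energy and progress): in this class the two halves do not part clearly; this step is of the less downhill half. Its class beside two others computed alike, in the order of their median reaction energies; each gives that median and the median of how far the bonds have come at the saddle points: this step's class, 45 steps: -66.8 kcal/mol, 26%; a 1,3-dipolar cycloaddition of a nitrone to an alkene, 415 steps: -20.9 kcal/mol, 39%; a [1,5]-sigmatropic hydrogen shift, 508 steps: -3.4 kcal/mol, 49%. On a next step of this step's class allow for 8 points to either side of the class's median: eight of ten or more of its steps lie within that.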